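`COc1ccccc1[N+:7]([CH-:6][C:4](C)=[CH2:3])=[CH2:9]`

A methoxyphenyl group sits on N7 and a methyl group sits on C4 in the step as drawn: `COc1ccccc1[N+:7]([CH-:6][C:4](C)=[CH2:3])=[CH2:9]>>COc1ccccc1[N:7]1[CH:6]=[C:4](C)[CH2:3][CH2:9]1`. As drawn, from left to right, this step is a 1,5-electrocyclisation of a C-vinyl azomethine ylide.

The reactant, `[CH2:3]=[C:4](C)[CH-:6][N+:7](=[CH2:9])c1ccccc1OC`, is one open-chain molecule, and it carries two formal charges of opposite sign on neighbouring atoms: plus on N7 and minus on C6. The methoxy group stands ortho to the nitrogen on the aryl ring. N7 is joined by a double bond to the methylene end C9. At the far end of the chain, C4 is joined by a double bond to the methylene end C3. C6 bears one hydrogen, and C3 and C9 bear two hydrogens each and no further group. The methyl group on C4 is thus the one substituent on a carbon of the chain between the two ends.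

The product, `COc1ccccc1[N:7]1[CH:6]=[C:4](C)[CH2:3][CH2:9]1`, is one neutral molecule, built around a five-membered ring of one nitrogen and four carbons with one carbon-carbon double bond in it. The new bond is C9-C3, which closes the ring. N7-C9 drops to a single bond, and C4-C3 drops to a single bond. C6-C4 rises to a double bond. Both formal charges of the reactant are gone on the product side.

The two reaction energies told here are taken between the reactant and the product, each at its lowest located minimum, as the product side's energy less the reactant side's; a single level serves throughout, B3LYP-D3(BJ)/def2-SVP in the gas phase, for geometries and harmonic frequencies too; throughout this class one molecule becomes another. A correction of +2.3 kcal/mol leads from this step's reaction energy of -44.4 kcal/mol in electronic energy to -42.1 kcal/mol with zero-point energy. The correction is a change in zero-point energy, the energy that every vibration keeps even at absolute zero: as many molecules leave as entered, and what changes is how stiff the vibrations are. Over 14,077 computed steps of every class in which one molecule becomes another (up to 26 non-hydrogen atoms), the median correction is 0.0 kcal/mol, four in five from -0.9 kcal/mol to +1.8 kcal/mol; without a class to go by, the estimate is the electronic reaction energy itself, give or take 1.8 kcal/mol. The 124 steps counted for this class have their median correction at +2.1 kcal/mol, and four in five of the corrections lie between +1.8 kcal/mol and +2.5 kcal/mol; this step lies inside that range. The finer rule puts the reaction energy with zero-point energy of a further step of the class at its electronic reaction energy plus 2.1 kcal/mol, margin 0.4 kcal/mol, that range's farthest reach from its median; both margins are on the correction between the two kinds of energy, neither on the level's own error. Worked on this step, the rule by the count of molecules keeps -44.4 kcal/mol; computed: -42.1 kcal/mol; 2.3 kcal/mol apart, outside the count's margin of 1.8 kcal/mol. The class's rule yields -44.4 kcal/mol plus 2.1 kcal/mol, that is -42.3 kcal/mol, and leaves 0.2 kcal/mol to the computed -42.1 kcal/mol: inside the class's margin of 0.4 kcal/mol; on this step the class's rule is the closer of the two.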